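Two bonds have to break in `Clc1ccccc1-c1cc[c:2]2c(c1)[c:6]([C:5](=[O:4])[O-:8])[n:9][o:10]2>>[O:4]=[C:5]=[O:8].Clc1ccccc1-c1cc[c:2]([O-:10])c([C:6]#[N:9])c1`: C5-C6 and N9-O10. As drawn, from left to right, this step is a Kemp decarboxylation, in which a 1,2-benzisoxazole-3-carboxylate loses carbon dioxide as the N-O bond breaks, drawn as one step.

In the reactant, C6 is a ring carbon bonded to N9, and it bears the carboxylate group, whose carbon is C5 and whose oxygens are O4 and O8; the formal negative charge stands on O8. N9 is bonded to O10 in the same ring, and O10 is bonded to C2. On the product side, C6 and N9 make up the cyano group, O10 stays on C2 and bears the negative charge, and C5 departs with O4 and O8 as carbon dioxide. The drawing leaves several questions open. How far has each of the two bonds stretched at the transition state? Which has come further? Where does the negative charge stand by then, and how high is the climb?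

The optimised reactant has C5-C6 at 1.53 Å at the reactant end of the path and N9-O10 at 1.40 Å. Along the path the structure arrives at lengths of 1.80 Å for C5-C6 and 2.12 Å for N9-O10 at the transition state. For the progress of each bond, charges are IAO charges and bond orders are Wiberg bond orders in the IAO basis, at B3LYP-D3(BJ)/ma-def2-SVP (with p functions on hydrogen). In these terms, the bond order of C5-C6 at the transition state, 0.51, is larger than that of N9-O10, 0.36. C5-C6 has made 45% of its change in bond order at the transition state, while N9-O10 has made 67% of its change in bond order. Along the path C5-C6 lags behind N9-O10. On average the two breaking bonds stand at 56% of their change in bond order at the transition state, with a synchronicity of 0.80 at the transition state. The saddle point is central, and the path has a single stage.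

C6-N9 and O10-C2 are the bonds to ask about next. The same structure has a bond order of 2.14 for C6-N9 at the transition state and a bond order of 1.35 for O10-C2.

Which atom takes on the negative charge as N9-O10 breaks? The calculation places -0.21 e on O10 at the reactant end of the path and -0.51 e on O10 at the transition state. Its neighbour in the breaking bond carries -0.16 e on N9 at the reactant end of the path and -0.21 e on N9 at the transition state.

Now the energy. Unless something else is named, barriers are counted from the reactant at its lowest located minimum and given in electronic energy, in a conductor-like polarizable continuum model of acetonitrile, at ωB97M-V/def2-TZVP//B3LYP-D3(BJ)/ma-def2-SVP (with p functions on hydrogen); the geometries were optimised in that medium too. The climb to the saddle point comes out as a 28.2 kcal/mol barrier above the reactant at its lowest located minimum, in electronic energy at ωB97M-V/def2-TZVP//B3LYP-D3(BJ)/ma-def2-SVP (with p functions on hydrogen) in a conductor-like polarizable continuum model of acetonitrile. For the step as a whole, the calculation arrives at a reaction energy that comes to -22.9 kcal/mol between the separate, relaxed molecules of the two sides, in electronic energy at ωB97M-V/def2-TZVP//B3LYP-D3(BJ)/ma-def2-SVP (with p functions on hydrogen) in a conductor-like polarizable continuum model of acetonitrile.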